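A pyridazine ring forms the core of case A, `c1ccc2cc[cH:1][c:6]([c:3]2c1)-[c:4]1[c:7](-[c:5]2ccncc2)cc(N2CCN[C@H](C2)Cc2ccccc2)n[n:2]1`, and it is joined to a naphthalene unit through C4-C6 and to a pyridine ring through C7-C5. At the far side of the pyridazine a piperazine ring is attached through a ring nitrogen, and a benzyl group sits on a piperazine carbon beside the ring amine. The core of case B, `c1c2[c:11]([n:15]c[nH]2)[c:12]([cH:16]c1)-[n:13]1[c:17]2c(c(nc[n:14]2)N/N=C/c2ccc(cc2)F)c[n:9]1`, is a pyrazole fused to a pyrimidine; its pyrazole nitrogen N13 is joined through N13-C12 to the benzene ring of a benzimidazole, and its pyrimidine carries a hydrazone chain ending in a fluorophenyl ring. The neural network potential OrbMol v2 produced geometries and energies. Both axes are single bonds between aromatic rings, and each reaches a benzo-fused unit at its C6 or C12 end; the axis of case A joins carbon to carbon, whereas that of case B joins nitrogen to carbon. The step, each time, is a biaryl-type turn through the plane. The pyridazine end of the first axis comes first in the reading of its surroundings. Of the four atoms beside the axis of case A, N2 is bare, C7 bears an aryl ring, C1 bears a hydrogen and C3 belongs to a fused ring. In the flat form of case A C7 lines up with C1, and N2 with C3. The twist about C4-C6 of case A goes from about 65° in the starting form to 1° at the top of the barrier and to about 60° in the final form. The group joined through C7-C5 of case A turns as well. The edge carrying the pyridine is the one to watch. Where C7 of case A passes C1, C5···H1 closes to 2.13 Å at the top of the barrier. Energies are gas-phase electronic energy, counted from the starting form. Rotation crosses a barrier of 12.1 kcal/mol for case A. One starting conformer of each molecule was followed. The end of case A lies at 0.3 kcal/mol against the start, which counts as level. The potential mimics ωB97M-V with def2-TZVPD. In the second structure, N14 is bonded to C17, and N15 is bonded to C11. Of the four atoms beside the axis of case B, C11 belongs to a fused ring, C16 bears a hydrogen, C17 belongs to a fused ring and N9 is bare. In the flat form of case B C17 lines up with C16, and N9 with C11. The angle between the two ring planes of case B goes from about 50° in the starting form to 0° at the top of the barrier and to about 50° in the final form. On the edge where C17 of case B faces C16, the closest contact at the top of the barrier is N14···H16 at 2.18 Å. On the edge where N9 of case B faces C11, the closest contact at the top of the barrier is N9···N15 at 2.81 Å. N13-C12 of case B keeps the value 1.42 Å from start to end. The corresponding path reaches a saddle point 2.7 kcal/mol above the start for case B. A single transition state was computed per molecule, and more may exist. End minus start of case B is 0.0 kcal/mol, too little to call one the lower. Case B passes over a barrier 9.4 kcal/mol lower than that of case A. The comparison sets a carbon-carbon axis on a pyridazine beside a nitrogen-carbon axis on a pyrazole. These are different molecules, so a gap in barrier need not come from the axis alone.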